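`C[C@@H:7]1[CH:5]=[C:1](C2CC2)[CH2:3][S:2]1(=O)=O`

C7-S2 and C3-S2 break, C7-C5 and C1-C3 each rise to a double bond, and C5-C1 drops to a single bond. No two atoms that stand apart in the reactant end up bonded to each other. The whole change is written `C[C@@H:7]1[CH:5]=[C:1](C2CC2)[CH2:3][S:2]1(=O)=O>>C/[CH:7]=[CH:5]/[C:1](C1CC1)=[CH2:3].O=[S:2]=O`.

The reactant `C[C@@H]1C=C(C2CC2)CS1(=O)=O` is a five-membered ring of one sulfur atom and four carbon atoms, and it is neutral, with two oxygen atoms doubly bonded to the sulfur. In the labelled form, `C[C@@H:7]1[CH:5]=[C:1](C2CC2)[CH2:3][S:2]1(=O)=O`, S2 is joined to C7 on one side and to C3 on the other, and it carries both oxygen atoms. C7 is a stereocentre: it bears a methyl group and one hydrogen, and its remaining ring neighbour is C5. C5 bears one hydrogen and is doubly bonded to C1. C1 bears a cyclopropyl group and is joined to C3, a methylene carbon. Every atom of the ring thus belongs to a bond that changes. The methyl group stands on C7 and the cyclopropyl group on C1, with C5 between them, and neither group has a bond on the list of changes.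

Two molecules come out of the ring. One is sulfur dioxide, `O=[S:2]=O`, which holds S2 and its two oxygen atoms. The other is the diene `C/[CH:7]=[CH:5]/[C:1](C1CC1)=[CH2:3]`, in which C3, C1, C5 and C7 form an open chain of four carbons. C3 is now a methylene end, C1 still carries the cyclopropyl group, drawn intact, C5 still carries its hydrogen, and C7 keeps the methyl group and its hydrogen. C7 is a stereocentre in the reactant and an alkene carbon in the diene, where the double bond to C5 is drawn trans, with the methyl group and C1 on opposite sides.

For this reaction's class there is a card, counted over 36 reactions that we computed ourselves; as drawn, each is a cheletropic loss of sulfur dioxide from a 3-sulfolene to a diene, and each has a path that joins its two ends; all of them are computed here along the path that forms the new stereogenic double bond in the (E) form, start from a 3-sulfolene with groups at position 2 or 5 and at position 3 or 4, and vary in the group on a double-bond carbon of 3-sulfolene, with a fixed methyl group on the saturated ring carbon on the far side of the double bond. At ωB97M-V/def2-TZVP//B3LYP-D3(BJ)/def2-SVP in the gas phase, all energies are electronic; a barrier counts from the minimum at the reactant end of the path. From 31.3 kcal/mol to 33.3 kcal/mol run the middle eight tenths of the card's barriers; the median of all is 32.4 kcal/mol. How far such an estimate carries, the members show: left out in turn and given the median of the others, they are missed by 0.7 kcal/mol on the mean; for 97% of them the estimate lies within two kcal/mol. Made without this reaction, the estimate is 32.4 kcal/mol. The calculation gives a barrier of 32.8 kcal/mol. This barrier lies inside the span in which eight of ten of the card's barriers lie. The estimate came out 0.4 kcal/mol too low, a miss about as large as the card's mean error of 0.7 kcal/mol. At the saddle point, C7-S2: between 2.42 Å and 2.48 Å in eight of ten of the card's reactions, 2.45 Å by the card's estimate, 2.48 Å in the calculation; C3-S2: between 2.10 Å and 2.20 Å in eight of ten of the card's reactions, 2.14 Å by the card's estimate, 2.13 Å in the calculation. As judged by how far its bonds have changed, the saddle point is central.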